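How far along its path does the saddle point of this step lie, and does it stand where the steps of its class stand?

Let us begin with the groups that the drawing puts at the reacting atoms: `[CH:7]#[N+:5][S-:9].CO[C@H](C)[CH:8]=[O:1]>>CO[C@H](C)[C@H:8]1[S:9][N:5]=[CH:7][O:1]1`. On the left stands a small molecule with three atoms in a row besides its one hydrogen: C7, N5 and S9. That hydrogen sits on C7, the formal positive charge on N5 and the formal negative charge on S9. S9 carries no further group. The second molecule is an aldehyde. C8 carries one hydrogen and is doubly bonded to O1, and O1 carries nothing else. Next to C8 stands a carbon that bears a methoxy group, a methyl group and a hydrogen. That neighbouring carbon is a stereocentre, and it is drawn with the same configuration on both sides of the arrow.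

As drawn, from left to right, this step is a 1,3-dipolar cycloaddition of a nitrile sulfide to a carbonyl group.

Now let us follow the atoms one at a time. The two ends of the three-atom unit are C7 and S9, and the two atoms of the carbonyl group are C8 and O1. C7-O1 forms, and S9-C8 forms in the same step. C7 is joined to O1 and S9 to C8, so a ring closes. The product is a five-membered ring with one oxygen, one sulfur, one nitrogen and two carbons. Going round it, we meet C8, S9, N5, C7, O1 and then C8 again. O1-C8 drops to a single bond. C7-N5 is drawn triple on the left and double on the right. N5 and S9 stay joined to each other, and the formal charges of the left-hand molecule are gone from the product. C7 keeps its hydrogen and now stands between O1 and N5. C8 keeps its hydrogen and its neighbouring carbon with the methoxy and methyl groups, and it also carries O1 and S9, which makes it a new stereocentre as drawn. Every atom of both reactants is found in the product, and nothing leaves.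

How far a bond has come means the share that it has made of its change in Wiberg bond order between the path's two ends; energies are electronic, at B3LYP-D3(BJ)/def2-SVP, in the gas phase, counted from the complex of the two partners. This step's barrier is 8.6 kcal/mol and its reaction energy -30.3 kcal/mol. The saddle point has C7-O1 at 2.01 Å (bond order 0.28) and S9-C8 at 2.56 Å (bond order 0.35). There the two forming bonds have come 31% of their way on the mean; in its class, 66 steps computed alike, the median is 32% and eight of ten lie between 29% and 34%: this step lies inside that span. These steps split at their median reaction energy, -23.5 kcal/mol: the more downhill half has its saddle points at a median of 31%, the other half at 32%: within a point of each other: in this class the two halves do not part; this step is of the more downhill half. From class to class: of the 167 classes computed alike, the third whose median reaction energies are the most downhill (-107.9 kcal/mol to -35.0 kcal/mol) has its classes' saddle points at a median of 26%, the middle third 39%, the third at the uphill end (-7.8 kcal/mol to +38.4 kcal/mol) 51%; this step's class, at -23.5 kcal/mol, is of the middle third; for related steps textbooks know this direction, the more downhill the earlier the saddle point, as the Hammond postulate. On a next step of this step's class allow for 3 points to either side of the class's median: eight of ten or more of its steps lie within that. B3LYP-D3(BJ)/def2-SVP puts this step's reaction energy too high: on the same geometries ωB97M-V/def2-TZVP gives -38.3 kcal/mol. At ωB97M-V/def2-TZVP the median reaction energy for this step's class would be about -36 kcal/mol in place of -23.5 kcal/mol.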